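At the reactant end of the path stand two molecules, and the drawing is all that may be taken on trust here: `C[c:3]1[n:2][n:10][cH:11][n:6][n:5]1.OC[C:9]#[CH:7]>>C[C@@:3]12[N:2]=[N:10][C@@H:11]([N:6]=[N:5]1)[CH:7]=[C:9]2CO`

The step drawn here, read from left to right, is a Diels-Alder reaction of an azine with an alkyne.

Check the drawing atom by atom. The ring on the left has six members, in the sequence C3, N2, N10, C11, N6, N5, and it closes from N5 back to C3. That makes four nitrogens and two carbons. C3 carries the methyl group and C11 carries a hydrogen. In the second molecule C9 and C7 are joined by a triple bond, with the hydroxymethyl group on C9 and a hydrogen on C7.

Now the right-hand side. Two bonds form, C3-C9 and C11-C7. C3-C9 joins the carbon with the methyl group to the carbon with the hydroxymethyl group. C11-C7 joins the two carbons that each carry a hydrogen. Between C3 and C11 run three bridges of two atoms each: N2 and N10, N5 and N6, C9 and C7. Each of these three pairs is drawn with a double bond.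

What the drawing cannot say is how the energy runs between the two sides, or how long the new contacts are on the way. Any claim on that needs its terms fixed. Here the level is B3LYP-D3(BJ)/def2-SVP in the gas phase, energies are told in electronic energy and a barrier is measured from the complex of the two partners, save where something else is named. The bond orders are of Wiberg's kind, in the IAO basis.

How far apart do C3 and C9 stand, and C11 and C7, at the opening of the stretch? In the calculation, 2% into the stretch of the path in which the bonds change, the electronic energy at B3LYP-D3(BJ)/def2-SVP in the gas phase stands at 16.3 kcal/mol above the complex of the two partners; C3-C9 is 2.71 Å long (bond order 0.05), C11-C7 is 2.55 Å long (0.06).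

Fine, but where is the top of the climb? Where does the transition state lie? The transition state comes at 41% of the stretch of the path in which the bonds change.

How high does it stand, at each of two levels? The climb comes out as a barrier of 25.6 kcal/mol at B3LYP-D3(BJ)/def2-SVP in the gas phase, in electronic energy, above the complex of the two partners. Right beside it stands a barrier of 26.4 kcal/mol at ωB97M-V/def2-TZVP//B3LYP-D3(BJ)/def2-SVP in the gas phase, in electronic energy, above the complex of the two partners.

Is that transition state early or late by the bond orders? Early or late is judged here by the bond orders: on average the two forming bonds have come 30% of their way at the transition state (early under 40%, late over 60%), which makes it early; the place on the way, in per cent of the stretch, is a second measure. As for the shape of the profile, the path has a single stage.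

What lengths do C3-C9 and C11-C7 have beyond the saddle point? 49% into the stretch of the path in which the bonds change, the electronic energy at B3LYP-D3(BJ)/def2-SVP in the gas phase stands at 24.2 kcal/mol above the complex of the two partners; C3-C9 is 2.23 Å long (bond order 0.37), C11-C7 is 1.98 Å long (0.50).

At 49% of that stretch the path is not yet at its end: the energy there lies 54.7 kcal/mol above the minimum at the product end of the path. The calculation gives a reaction energy of -30.5 kcal/mol at B3LYP-D3(BJ)/def2-SVP in the gas phase, in electronic energy, between the minima at the two ends of the path.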